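What changes, atom by atom, when this ring with a furan on it gives off carbon dioxide?

Let us take it from the drawing and look at what sits on each labelled atom: `O=[C:9]1[CH2:7][C:3](c2ccco2)=[CH:8][CH2:6][O:4]1>>O=[C:9]=[O:4].c1coc([C:3](=[CH2:7])[CH:8]=[CH2:6])c1`. As drawn, from left to right, this step is a retro-hetero-Diels-Alder loss of carbon dioxide from a 3,6-dihydro-2-pyranone to a diene.

The reactant, `O=[C:9]1[CH2:7][C:3](c2ccco2)=[CH:8][CH2:6][O:4]1`, has a six-membered ring of five carbons and one oxygen. C9 is a carbonyl carbon: it carries an oxygen outside the ring and is bonded to the ring oxygen O4, and these atoms make up the ester group of the ring. Next to C9 on its other side stands C7, a methylene group that links C9 to C3. C3 carries the furan ring, attached through the furan carbon next to the furan oxygen, and C3 has a double bond to C8. C8 bears one hydrogen. C6 is a second methylene group, and it links C8 to O4. The furan ring is the one substituent on the ring carbons; C6, C7 and C8 bear hydrogens alone.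

Now read across the arrow. Two ring bonds break, C7-C9 and C6-O4. C3-C8 drops to a single bond. C7-C3 rises to a double bond, and so does C8-C6. O4-C9 also rises to a double bond, and C9 departs with its two oxygens as carbon dioxide, `O=C=O`. The other product is the open-chain diene `[CH2:6]=[CH:8][C:3](=[CH2:7])c1ccco1`: new in it are two double bonds, each ending in a methylene group, C7 on one side and C6 on the other, while C3 keeps the furan ring and C8 its hydrogen.

Electronic energies in the gas phase, barriers from the reactant at its lowest located minimum; both levels on geometries from B3LYP-D3(BJ)/def2-SVP. This step's barrier reads 38.2 kcal/mol at B3LYP/def2-SVP and 37.2 kcal/mol at B3LYP-D3(BJ)/def2-SVP, a move by -1.0 kcal/mol. For that change the class's median is -1.0 kcal/mol over 476 steps computed alike; eight of ten lie between -1.7 kcal/mol and -0.1 kcal/mol; this step lies inside that span. In eight of ten or more of these steps the class's median, added to the barrier at B3LYP/def2-SVP, gave the barrier at B3LYP-D3(BJ)/def2-SVP to within 0.9 kcal/mol: on a next step of the class computed alike allow for that much. On this step itself 38.2 kcal/mol with the median added gives 37.2 kcal/mol, 0.0 kcal/mol from the 37.2 kcal/mol at B3LYP-D3(BJ)/def2-SVP: within that allowance.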